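Which bonds change when this bicyclic adduct gives up carbon dioxide, and what does the calculation say about that step?

Let us read the drawing patiently. In `COC(=O)[C@@H]1[C@@H](OC)[C@@H:5]2[C:2](=O)[O:8][C@H:1]1[CH:6]=[CH:7]2>>O=[C:2]=[O:8].COC(=O)[C@@H]1[C@@H](OC)[CH:5]=[CH:7][CH:6]=[CH:1]1`, a methyl ester group stands on the carbon next to C1, and a methoxy group stands on the carbon next to C5.

The step drawn here, read from left to right, is a retro-Diels-Alder loss of carbon dioxide from the bicyclic adduct of a 2-pyrone and an alkene.

On the left stands one molecule, with bridgeheads C1 and C5, each carrying one hydrogen. Three two-atom bridges link these bridgeheads: the carbon pair bearing the two groups just named, the alkene unit C6 and C7, and the lactone unit O8 and C2. C1 is bonded to O8 and C6, and C5 is bonded to C2 and C7. C2 also carries a carbonyl oxygen.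

On the right stand two molecules. One is carbon dioxide, `O=[C:2]=[O:8]`, made up of C2, O8 and that carbonyl oxygen. The other is a six-membered carbon ring, `COC(=O)[C@H]1[CH:1]=[CH:6][CH:7]=[CH:5][C@@H]1OC`. The four carbons C5, C7, C6 and C1 make up its diene, and the two carbons bearing the methoxy and methyl ester groups complete the ring.

Now take the bonds one at a time. C5-C2 breaks, and C1-O8 breaks. No pair of atoms that is unbonded on the left is bonded on the right. O8-C2 rises to a double bond. C5-C7 rises to a double bond, and C6-C1 rises to a double bond. C7-C6, the double bond of the adduct, drops to a single bond.

Reaction energies are differences between the separate, relaxed molecules of the two sides; all energies are electronic energies in the gas phase; both levels are run on one set of geometries, from B3LYP-D3(BJ)/def2-SVP. For this step the calculation gives a reaction energy of -8.2 kcal/mol at B3LYP/def2-SVP and of -2.1 kcal/mol at B3LYP-D3(BJ)/def2-SVP: a shift of +6.1 kcal/mol. Among the 384 steps counted for this class, the same change of level shifts the reaction energy by +6.2 kcal/mol in the median, by +5.5 kcal/mol to +7.2 kcal/mol in eight of ten; among those counted, this step lies inside that span. On a further step of the class, the estimate of the reaction energy at B3LYP-D3(BJ)/def2-SVP is the value at B3LYP/def2-SVP plus 6.2 kcal/mol, allowing 1.0 kcal/mol, that span's farthest reach from its median; the margin is on the shift between the two levels alone, not on how accurate either level is. Worked on this step, -8.2 kcal/mol plus 6.2 kcal/mol makes -2.0 kcal/mol, against -2.1 kcal/mol at B3LYP-D3(BJ)/def2-SVP; the difference, 0.1 kcal/mol, is inside the margin.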